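Bonds to make and break, read off `N#CC[C:4](CC#N)=[S+:9][O-:2].C[C:7]#[C:8]Br>>C[C:7]1=[C:8](Br)[C:4](CC#N)(CC#N)[S:9][O:2]1`: C4-C8 and O2-C7 are the new ones, and nothing comes apart outright. The step drawn here, read from left to right, is a 1,3-dipolar cycloaddition of a sulfine (a thiocarbonyl oxide) to an alkyne.

Now each partner. The sulfine `N#CC[C:4](CC#N)=[S+:9][O-:2]` has a three-atom unit, C4, S9 and O2 in a chain: C4 is double-bonded to S9, S9 carries the formal plus charge, and O2, singly bonded to S9, carries the formal minus charge. C4 bears two identical arms besides S9, each a methylene carrying a cyano group. The alkyne `C[C:7]#[C:8]Br` has its triple bond between C7 and C8; C7 bears a methyl group and C8 a bromine atom. Both ends of the three-atom unit go to the alkyne: C4 pairs with the bromine-bearing C8, and O2 with the methyl-bearing C7. The reverse pairing is not the one drawn. C4-S9 drops to a single bond. C8-C7 is a triple bond on the left and a double bond on the right. S9-O2 is drawn single on both sides, so the drawing shows no change there. At the saddle point the reacting atoms C4, S9, O2, C7 and C8 form a ring of five atoms.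

What is new in `C[C:7]1=[C:8](Br)[C:4](CC#N)(CC#N)[S:9][O:2]1` is a neutral five-membered ring, closed by the two new bonds, with the formal charges gone. C4 now bears four single bonds, to S9, C8 and the two arms, and C7 now bears O2 alongside its methyl group, across the ring double bond from the bromine on C8.

Counted from the separated molecules: electronic energies, gas phase, geometries from B3LYP-D3(BJ)/def2-SVP throughout. This step's barrier is 21.7 kcal/mol at B3LYP/def2-SVP and 10.3 kcal/mol at B3LYP-D3(BJ)/def2-SVP: it moves by -11.4 kcal/mol. That move has a median of -8.9 kcal/mol in its class (511 steps computed alike) and runs from -10.6 kcal/mol to -6.8 kcal/mol in eight of ten: this step lies under the lower end of that span. What to allow for on a next step of this class computed alike: 2.1 kcal/mol around the barrier at B3LYP/def2-SVP with the class's median added, as in eight of ten or more of these steps. Held against this step: the sum, 12.8 kcal/mol, lies 2.5 kcal/mol from the barrier at B3LYP-D3(BJ)/def2-SVP, 10.3 kcal/mol: outside the allowance. Oxidised sulfur needs a larger basis than def2-SVP. On the same geometries the more reliable ωB97M-V/def2-TZVP gives this step a barrier of 20.9 kcal/mol.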